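Look at the reaction as drawn: `CC(=O)[C@@H:4]1[CH:6]=[CH:2][O:9]1>>CC(=O)/[CH:4]=[CH:6]/[CH:2]=[O:9]`. On the left you have a four-membered ring of C4, C6, C2 and O9. What sits on those atoms? C4 carries the acetyl group and one hydrogen, and it is bonded to O9. C6 and C2 each carry one hydrogen and share the double bond of the ring.

Now read across to the right. What has to change? O9-C4 breaks, and the ring opens. O9-C2 rises to a double bond, C6-C4 rises to a double bond, and C2-C6 drops to a single bond. The acetyl group stays on C4.

As drawn, from left to right, this step is a four-electron ring opening of a 2H-oxete.

Where do the structures behind the energies come from? The saddle point, in which a carbonyl group lies s-cis to the forming double bond beside it, and the minima on both sides were optimised at B3LYP-D3(BJ)/def2-SVP. Every other level you meet in this case is a single point on those geometries. Two questions stay open for you. How high is the barrier at each level? And how far does each value lie from the one at the level of the geometry?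

Fix the convention now: what follows is electronic energy at B3LYP-D3(BJ)/def2-SVP in the gas phase wherever nothing else is named, with each barrier counted from the reactant at its lowest located minimum.

The calculation starts you off with a barrier in electronic energy above the reactant at its lowest located minimum at B3LYP-D3(BJ)/def2-SVP in the gas phase that comes to 25.8 kcal/mol. Turn to the next level, and the step shows a barrier in electronic energy above the reactant at its lowest located minimum at B3LYP-D3(BJ)/6-31G(d)//B3LYP-D3(BJ)/def2-SVP in the gas phase that comes to 25.0 kcal/mol. Beside it stands a barrier in electronic energy above the reactant at its lowest located minimum at B3LYP/6-31G(d)//B3LYP-D3(BJ)/def2-SVP in the gas phase that comes to 24.8 kcal/mol. What do the remaining two levels give? The saddle point carries a barrier in electronic energy above the reactant at its lowest located minimum at M06-2X/def2-TZVP//B3LYP-D3(BJ)/def2-SVP in the gas phase that comes to 32.7 kcal/mol. Then comes a barrier in electronic energy above the reactant at its lowest located minimum at ωB97X-D/6-311+G(d,p)//B3LYP-D3(BJ)/def2-SVP in the gas phase that comes to 29.2 kcal/mol.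

What about the two sides of the reaction, taken as finished molecules? For these you start with a reaction energy in electronic energy between the separate, relaxed molecules of the two sides at B3LYP-D3(BJ)/def2-SVP in the gas phase that comes to -30.0 kcal/mol. Next you meet a reaction energy in electronic energy between the separate, relaxed molecules of the two sides at B3LYP-D3(BJ)/6-31G(d)//B3LYP-D3(BJ)/def2-SVP in the gas phase that comes to -30.3 kcal/mol. Beside it stands a reaction energy in electronic energy between the separate, relaxed molecules of the two sides at B3LYP/6-31G(d)//B3LYP-D3(BJ)/def2-SVP in the gas phase that comes to -30.5 kcal/mol. The ring opening also shows a reaction energy in electronic energy between the separate, relaxed molecules of the two sides at M06-2X/def2-TZVP//B3LYP-D3(BJ)/def2-SVP in the gas phase that comes to -25.4 kcal/mol. Then comes a reaction energy in electronic energy between the separate, relaxed molecules of the two sides at ωB97X-D/6-311+G(d,p)//B3LYP-D3(BJ)/def2-SVP in the gas phase that comes to -27.2 kcal/mol.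

Now you can answer the second question, taking the barrier level by level in the same order. Begin here: going from B3LYP-D3(BJ)/def2-SVP to B3LYP-D3(BJ)/6-31G(d)//B3LYP-D3(BJ)/def2-SVP, in electronic energy in the gas phase, moves the barrier, counted from the reactant at its lowest located minimum, by 0.8 kcal/mol, which counts as about the same. On to the next one: going from B3LYP-D3(BJ)/def2-SVP to B3LYP/6-31G(d)//B3LYP-D3(BJ)/def2-SVP, in electronic energy in the gas phase, moves the barrier, counted from the reactant at its lowest located minimum, by 1.0 kcal/mol, which counts as about the same. What of the remaining two? For this saddle point, going from B3LYP-D3(BJ)/def2-SVP to M06-2X/def2-TZVP//B3LYP-D3(BJ)/def2-SVP, in electronic energy in the gas phase, raises the barrier, counted from the reactant at its lowest located minimum, by 6.9 kcal/mol. And for the same saddle point, going from B3LYP-D3(BJ)/def2-SVP to ωB97X-D/6-311+G(d,p)//B3LYP-D3(BJ)/def2-SVP, in electronic energy in the gas phase, raises the barrier, counted from the reactant at its lowest located minimum, by 3.4 kcal/mol.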